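`O=c1o[cH:5][cH:8][cH:2][cH:7]1.C[Si](C)(C)O[CH:1]=[CH2:6]>>C[Si](C)(C)O[C@H:1]1[C@@H:7]2C(=O)O[C@@H:5]([CH:8]=[CH:2]2)[CH2:6]1`

`O=c1o[cH:5][cH:8][cH:2][cH:7]1.C1CC1[CH:1]=[CH2:6]>>O=C1O[C@@H:5]2[CH:8]=[CH:2][C@H:7]1[C@@H:1](C1CC1)[CH2:6]2`

The two reactions drawn here belong to one class: read from left to right, each is a Diels-Alder reaction of a 2-pyrone with an alkene.

The trimethylsiloxy member and the cyclopropyl member share one diene, the pyrone ring, a six-membered ring of five carbons and one oxygen. Its carbonyl carbon stands between the ring oxygen and C7, and the ring oxygen is also bonded to C5. The ring is drawn with double bonds at C5-C8 and C7-C2, joined through C2-C8, so C5 and C7 are the two ends of the diene. The partner in each reaction is an alkene with a double bond C1-C6, in which C6 is a methylene end and C1 carries one hydrogen and one group. In both reactions two bonds form, C7-C1 and C5-C6, and no bond breaks. C1-C6, C7-C2 and C8-C5 each drop to a single bond, and C2-C8 rises to a double bond. The one group that is changed stands directly on C1, an atom that gains a bond. In the trimethylsiloxy member it is an oxygen on C1 that bears a silicon with three methyl groups; in the cyclopropyl member it is a three-membered carbon ring attached to C1 through one ring carbon. Each product is a bridged bicyclic lactone with C5 and C7 as bridgeheads, linked through C8 and C2, through C6 and C1, and through the ring oxygen and the carbonyl carbon.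

Either member's barrier starts from the separated molecules; the barriers are told in electronic energy, in the gas phase; one set of geometries, from B3LYP-D3(BJ)/def2-SVP, serves both levels; a gap is called only where it is larger than 1.0 kcal/mol.

The trimethylsiloxy member's barrier stands at 24.2 kcal/mol and the cyclopropyl member's at 26.3 kcal/mol at B3LYP/def2-SVP: the trimethylsiloxy member has the lower one, by 2.1 kcal/mol.

At B3LYP-D3(BJ)/def2-SVP the barrier is 14.1 kcal/mol for the trimethylsiloxy member and 16.4 kcal/mol for the cyclopropyl member: the two lie 2.3 kcal/mol apart, and the trimethylsiloxy member has the lower barrier.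

From B3LYP/def2-SVP to B3LYP-D3(BJ)/def2-SVP the trimethylsiloxy member's barrier moves by -10.1 kcal/mol and the cyclopropyl member's by -9.9 kcal/mol: the gap (the cyclopropyl member's barrier less the trimethylsiloxy member's) goes from +2.1 kcal/mol to +2.3 kcal/mol and so moves by 0.2 kcal/mol.

With 178 pairs of 125 reactions of this class counted, a barrier's move has a median size of 11.0 kcal/mol, a gap's move one of 0.8 kcal/mol, and eight of ten gaps move by no more than 1.4 kcal/mol; of the 122 pairs whose gap is called at B3LYP/def2-SVP, the order is kept at B3LYP-D3(BJ)/def2-SVP by 107, turned round by 1 and too close to call for 14; the count holds this pair too.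

With a further pair of the class in view, the gap at B3LYP/def2-SVP carries over to B3LYP-D3(BJ)/def2-SVP as it is, within 1.4 kcal/mol in eight cases of ten; a barrier by itself moves by 11.0 kcal/mol in the median, at least twice as far as a gap (0.8 kcal/mol); these numbers are on the change of level alone, not on how true either level is.

For this pair the gap's move is 0.2 kcal/mol: within the 1.4 kcal/mol of eight in ten; the order of the two holds, with the trimethylsiloxy member the lower at B3LYP/def2-SVP as at B3LYP-D3(BJ)/def2-SVP.

How often such an estimate holds was counted on some computed cases of the class; for further cases it may hold less often.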